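`CC(=O)C1(C)CC[C:3](=[O+:1][O-:2])[CH2:9]C1`

Start with H9-C9 and H9-O2 in `CC(=O)C1(C)CC[C:3](=[O+:1][O-:2])[CH2:9]C1>>CC(=O)[C@@]1(C)CC[C:3]([O:1][OH:2])=[CH:9]C1`. H9-C9 breaks and H9-O2 forms. As drawn, from left to right, this step is a 1,4-shift of a hydrogen from the syn alkyl group of a carbonyl oxide to its end oxygen. The drawing shows two further changes: C9-C3 rises to a double bond and C3-O1 drops to a single bond. The formal plus on O1 and the formal minus on O2 are gone in the product.

What sits around these atoms? The skeleton is a six-membered carbon ring with a methyl and an acetyl group on one ring carbon. That carbon stands opposite C3. C9 is a ring methylene next to C3, so H9 starts on the carbon beside the one that holds the two oxygens.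

A synthetic chemist wants plain answers here. At the saddle point, is H9 still on C9 or already on O2? Where does that point lie between reactant and product? Which way does charge move as H9 crosses over? And what does the trip cost?

By bond order is meant the Wiberg bond order in the IAO basis, by charge the IAO charge, at B3LYP-D3(BJ)/def2-SVP. The optimised saddle point has H9-O2 at 1.37 Å and H9-C9 at 1.34 Å at the transition state. For scale, the calculation has H9-C9 measuring 1.10 Å at the reactant end of the path and H9-O2 measuring 0.97 Å at the product end of the path. Turning to bond orders, the saddle point carries an H9-C9 bond order of 0.50 at the transition state and an H9-O2 bond order of 0.37. H9-C9 stands at 44% of its change in bond order, and H9-O2 stands at 41% of its change in bond order. H9-C9 and H9-O2 are about equally far along at the transition state. The figure for this balance is a synchronicity of 0.96 at the transition state. On the ring carbon and its oxygen, the same structure shows a C9-C3 bond order of 1.30 at the transition state and a C3-O1 bond order of 1.33.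

As for the position on the path, the saddle point is central, and the path runs in one stage. The two forming and breaking bonds have made 43% of their change in bond order on average at the transition state.

Now the charges on the two atoms that trade the hydrogen. The computed structures have C9 with a charge of -0.28 e at the reactant end of the path and C9 with a charge of -0.35 e at the transition state. On the receiving end, they have O2 with a charge of -0.47 e at the reactant end of the path and O2 with a charge of -0.40 e at the transition state. The travelling atom itself appears as H9 with a charge of 0.18 e at the reactant end of the path and H9 with a charge of 0.24 e at the transition state.

That leaves the price of the step. Here the level is ωB97M-V/def2-TZVP//B3LYP-D3(BJ)/def2-SVP in the gas phase, energies are told in free energy (harmonic, 1 M) and a barrier is measured from the minimum at the reactant end of the path, save where something else is named. The calculation gives a barrier of 12.6 kcal/mol at ωB97M-V/def2-TZVP//B3LYP-D3(BJ)/def2-SVP in the gas phase, in free energy (harmonic, 1 M), above the minimum at the reactant end of the path. Where does the step end? It closes with a -21.5 kcal/mol reaction energy at ωB97M-V/def2-TZVP//B3LYP-D3(BJ)/def2-SVP in the gas phase, in free energy (harmonic, 1 M), between the minima at the two ends of the path.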